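Start from the drawing, dimethylcarbamoyl member: `C1CC1[N+:8](=[CH2:4])[O-:5].CN(C)C(=O)C[C:9]#[CH:2]>>CN(C)C(=O)C[C:9]1=[CH:2][CH2:4][N:8](C2CC2)[O:5]1`. The partners are the nitrone `[CH2:4]=[N+:8]([O-:5])C1CC1` and the alkyne `[CH:2]#[C:9]CC(=O)N(C)C`; the methoxymethyl member keeps the nitrone and has `[CH:2]#[C:9]CCOC` as its alkyne. In the nitrone, C4 is a bare methylene end, double-bonded to N8, and N8 also holds O5 and a cyclopropyl ring. In the alkyne, C2 carries one hydrogen and C9 carries a methylene. That methylene holds the one group that differs, dimethylcarbamoyl in one member and methoxymethyl in the other. The change stands on a neighbour of C9 and on no atom that gains a bond. C4-C2 forms, O5-C9 forms, C4-N8 drops to a single bond, C2-C9 drops from a triple to a double bond, and the product carries a ring of five atoms: O5, N8, C4, C2, C9. The cyclopropyl ring on N8 stays as drawn in both members.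

Open points: what does a swap on that methylene do to the barrier? Does O5-C9, the new bond at the alkyne carbon that carries the methylene, look any different at the saddle point? Does C4-C2, at the other alkyne carbon? And where does each member end up?

What follows is electronic energy at ωB97M-V/def2-TZVP on geometries from B3LYP-D3(BJ)/def2-SVP in the gas phase, with each barrier counted from the separated molecules, wherever nothing else is named. Barrier first. From the methoxymethyl member to the dimethylcarbamoyl member the barrier in electronic energy above the separated molecules at ωB97M-V/def2-TZVP//B3LYP-D3(BJ)/def2-SVP in the gas phase goes down by 1.8 kcal/mol, from 13.3 kcal/mol to 11.5 kcal/mol.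

Now each transition state, with its ring of five reacting atoms. By bond order is meant the Wiberg bond order in the IAO basis, at B3LYP-D3(BJ)/def2-SVP. The varied group hangs on the neighbour of C9. The bond to ask about is O5-C9, and then C4-C2, in both members: how long is each, how far has each come, and how evenly do the two move? The two members are about the same in the C4-C2 distance, the O5-C9 distance, the mean share of their change in bond order that the two forming bonds have made and the synchronicity, all at the transition state. Placing the saddle point on the path, the transition state is early in both members.

Then the end of the step, the two products with their new rings. The reaction energy in electronic energy between the separate, relaxed molecules of the two sides at ωB97M-V/def2-TZVP//B3LYP-D3(BJ)/def2-SVP in the gas phase for the methoxymethyl member, -52.3 kcal/mol, and that for the dimethylcarbamoyl member, -52.9 kcal/mol, are about the same.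

One last pair of barriers, to set beside the pair above: the barrier in electronic energy above the separated molecules at B3LYP-D3(BJ)/def2-SVP in the gas phase for the methoxymethyl member, 6.6 kcal/mol, is higher than that for the dimethylcarbamoyl member, 5.2 kcal/mol.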